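Which bonds have to be made and broken in `[CH:8]#[N+:1][NH-:2].C[Si](C)(C)O[CH:9]=[CH2:6]>>C[Si](C)(C)O[C@@H:9]1[NH:2][N:1]=[CH:8][CH2:6]1`?

The step drawn here, read from left to right, is a 1,3-dipolar cycloaddition of a nitrile imine to an alkene.

Two bonds form, C8-C6 and N2-C9. No bond breaks: C6-C9 drops to a single bond, and C8-N1 drops to a double bond.

What are the two molecules? The nitrile imine `[CH:8]#[N+:1][NH-:2]` is a chain of three atoms. C8 at one end carries one hydrogen and a triple bond to N1, the central N1 carries the formal positive charge, and N2 at the other end carries one hydrogen and the formal negative charge. The alkene `[CH2:6]=[CH:9]O[Si](C)(C)C` has a methylene end, C6, and a second carbon, C9, which carries one hydrogen and an oxygen. That oxygen is bonded to a trimethylsilyl group.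

What does the product look like? In `C[Si](C)(C)O[C@H:9]1[CH2:6][CH:8]=[N:1][NH:2]1`, C9, N2, N1, C8 and C6 make up a five-membered ring. Neither nitrogen carries a formal charge there, and C9 is drawn with a defined configuration.

Barriers are told in electronic energy, at B3LYP-D3(BJ)/def2-SVP; the geometries are those optimised in the gas phase, and a solvent model enters by single-point energies on them; each barrier stands above the separated molecules. From the gas phase to a conductor-like polarizable continuum model of acetonitrile this step's barrier goes from 3.7 kcal/mol to 6.4 kcal/mol: a change of +2.7 kcal/mol. Among the steps counted for the class, 217 in all, the median shift of the barrier is +2.2 kcal/mol; eight of ten lie between +1.4 kcal/mol and +3.0 kcal/mol; this step belongs to those counted and lies within that span. For a further step that belongs to this class, add 2.2 kcal/mol to the value in the gas phase, and the result estimates that step's barrier in the conductor-like model of acetonitrile, the margin being 0.8 kcal/mol, the farthest that the span runs from its median; no error of a continuum model is in that margin, only the spread of the shift. With this step's own numbers the rule reads 3.7 kcal/mol plus 2.2 kcal/mol, or 5.9 kcal/mol; the calculation in the conductor-like model of acetonitrile gives 6.4 kcal/mol, so that 0.5 kcal/mol lies between the two, inside the margin; without the 2.2 kcal/mol of the rule the gap is 2.7 kcal/mol.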